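A: Look at what sits on the reacting atoms in `[H]/N=[CH:1]\[O:9]O[C:4](C)=[O:3]`. C1 is an imine carbon that bears one hydrogen, a double bond to nitrogen and the peroxide oxygen O9. C4 is the acetyl carbon, bearing a methyl group, the carbonyl oxygen O3 and the second peroxide oxygen.

B: And the product?

A: `[H]/N=[CH:1]\[O:3][C:4]1(C)O[O:9]1`. C4 now sits in a three-membered ring with both peroxide oxygens and keeps its methyl group. C1 hangs on O3.

B: So what has to change between the two drawings?

A: C1-O9 breaks. C1-O3 forms. C4-O9 forms, and that makes the small ring. C4-O3 drops to a single bond. The reacting atoms C1, O9, C4 and O3 make a ring of four atoms at the saddle point.

B: What did the blind forecaster make of it?

A: The forecaster pictured C1 held between O3 and O9. The forecaster reasoned that the bond from C1 to O9 must give up almost all of its bond order before the ring could close, so it expected that bond to be considerably stretched. The new bond from C4 to O9 only had to contract from a non-bonded separation over the peroxide, the forecaster argued, and it should stand roughly in the middle of that contraction. The forecaster judged that the breaking bond would be further along than this forming one.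

B: And the height?

A: The forecaster reasoned that the small peroxide ring would be costly and that the carbonyl given up would be a very stable bond. The forecaster concluded that the product should lie well above the reactant and that the barrier should be high.

B: Then the geometry. What are the three distances?

A: The calculation gives a four-membered arrangement with C4-O9 at 1.64 Å and C1-O3 at 2.00 Å and C1-O9 at 1.97 Å at the transition state.

B: How do the two guessed lengths stand against that?

A: On the breaking bond, the forecast of 1.98 Å for C1-O9 came out 0.01 Å too long, which counts as a hit. On the ring-closing bond, the forecast of 1.85 Å for C4-O9 came out 0.21 Å too long.

B: Lengths of unlike bonds are hard to set side by side. What measure do you use for how far each has come?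

A: A word on terms: by bond order is meant the Wiberg bond order in the IAO basis, by charge the IAO charge, at B3LYP-D3(BJ)/def2-SVP on the data set's geometries. The calculation finds that C1-O9 has made 67% of its change in bond order at the transition state, and C4-O9 has made 56% of its change in bond order.

B: And the third bond, from C1 to the former carbonyl oxygen?

A: By the same count C1-O3 has made 29% of its change in bond order. In the calculated picture C1-O9 is further along than C1-O3 at the transition state, and C4-O9 is further along than C1-O3 at the transition state.

B: What about the forecaster's ranking of the other pair?

A: On that pair: the blind forecast that C1-O9 would be further along than C4-O9 at the transition state has the numbers leaning in its favour: they put C1-O9 ahead, though not by enough on every measure for a firm call.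

B: Has the carbonyl given way at that point?

A: The calculation shows C4-O3 with a bond order of 1.43 at the transition state.

B: Where does the saddle point stand overall?

A: The calculation finds that the three forming and breaking bonds have made 50% of their change in bond order on average, and this is a central transition state.

B: Now the energies. By what convention?

A: Throughout, energies are given in electronic energy at B3LYP-D3/TZVP in the gas phase, unless something else is named, and a barrier is counted from the reactant as the data set optimised it on its own. The energies are the RGD1 data set's own, at B3LYP-D3/TZVP; the set assigned the saddle point to this reaction with a trained classifier and reports no path followed from it at a DFT level; bond orders and charges are ours, at B3LYP-D3(BJ)/def2-SVP on the data set's geometries.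

B: How high is the climb?

A: The calculation gives a barrier of 65.4 kcal/mol in electronic energy at B3LYP-D3/TZVP in the gas phase (above the reactant as the data set optimised it on its own).

B: And the guess?

A: On the height, the blind forecast of 42.0 kcal/mol for the barrier in electronic energy at B3LYP-D3/TZVP in the gas phase (above the reactant as the data set optimised it on its own) came out 23.4 kcal/mol too low.

B: How do the two sides compare?

A: The calculation gives a reaction energy of 22.7 kcal/mol in electronic energy at B3LYP-D3/TZVP in the gas phase (between the molecules of the two sides, each as the data set optimised it on its own).

B: And the way back?

A: For the reverse reaction the calculation gives a 42.7 kcal/mol reverse barrier in electronic energy at B3LYP-D3/TZVP in the gas phase (above the product as the data set optimised it on its own).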